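The propanoyl member: `CCC(=O)[C@H:9]1[CH2:6][C:2](C(F)(F)F)=[N:5]1>>CCC(=O)/[CH:9]=[N:5]/[C:2](C(F)(F)F)=[CH2:6]`. The dimethoxymethyl member: `COC(OC)[C@H:9]1[CH2:6][C:2](C(F)(F)F)=[N:5]1>>COC(OC)/[CH:9]=[N:5]/[C:2](C(F)(F)F)=[CH2:6]`. The two reactions drawn here belong to one class: read from left to right, each is a four-electron ring opening of a 1-azetine.

Same in both: a four-membered ring of C2, N5, C9 and C6, with a double bond between C2 and N5, a trifluoromethyl group on C2, a methylene group at C6 and one hydrogen on C9. The ring bond C6-C9 breaks, and it is the one bond drawn as breaking; no bond forms between atoms that were apart. In the same step C6-C2 rises to a double bond, N5-C9 rises to a double bond, and C2-N5 drops to a single bond.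

The one thing changed is the group on C9, which sits directly on an atom of the breaking bond. In the propanoyl member, C9 is bonded to a carbonyl carbon that carries the oxygen and an ethyl group. In the dimethoxymethyl member, C9 is bonded to a carbon bearing one hydrogen and two methoxy groups, with no carbonyl anywhere in the molecule.

Each product is an open chain running C6, C2, N5, C9: a terminal methylene at C6, the trifluoromethyl group on C2, and the varied group at the C9 end.

The geometries come from the gas phase for both media; a gap is called only where it is larger than 1.0 kcal/mol; for either member a barrier is the height above the reactant at its lowest located minimum; electronic energy and the level B3LYP-D3(BJ)/def2-SVP apply to every barrier here. In the gas phase, the propanoyl member has a barrier of 31.7 kcal/mol and the dimethoxymethyl member one of 35.4 kcal/mol: the propanoyl member has the lower barrier, by 3.7 kcal/mol. The propanoyl member's barrier stands at 31.6 kcal/mol and the dimethoxymethyl member's at 34.9 kcal/mol in a conductor-like polarizable continuum model of toluene: the two lie 3.3 kcal/mol apart, and the propanoyl member has the lower barrier. Going from the gas phase to the conductor-like model of toluene, the barrier of the propanoyl member moves by -0.1 kcal/mol, that of the dimethoxymethyl member by -0.5 kcal/mol; the gap between the two, counted as the dimethoxymethyl member's barrier less the propanoyl member's, changes from +3.7 kcal/mol to +3.3 kcal/mol, by 0.4 kcal/mol. For the 399 pairs counted in this class, which 336 reactions make up, a single barrier moves by a median of 0.2 kcal/mol, the gap of a pair by a median of 0.2 kcal/mol, signs left aside; eight of ten gaps stay within 0.5 kcal/mol; among the 266 pairs with a called gap in the gas phase the order is the same in the conductor-like model of toluene for 256, the other way round for none and too close to call for 10; this pair is among those counted. Turning to a further pair of the class, the gap in the gas phase carries over to the conductor-like model of toluene as it is, within 0.5 kcal/mol in eight cases of ten; a barrier by itself moves by 0.2 kcal/mol in the median, no further than a gap (0.2 kcal/mol); the 0.5 kcal/mol comes from the spread of the gaps' moves and says nothing of the error of the continuum model. This pair's own move of the gap, 0.4 kcal/mol, lies within the 0.5 kcal/mol that covers eight cases of ten; and the order stands: the lower barrier is the propanoyl member's in the gas phase and in the conductor-like model of toluene.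

How often such an estimate holds was counted on some computed cases of the class; for further cases it may hold less often.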